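`CC(=O)[N-:9]/[N+:8](C)=[N:6]/C.CC(=O)O[CH:3]=[CH2:4]>>CC(=O)O[C@H:3]1[N:9](C(C)=O)[N:8](C)[N:6](C)[CH2:4]1`

`CC(=O)[N-:9]/[N+:8](C)=[N:6]/C.C1CC1[CH:3]=[CH2:4]>>CC(=O)[N:9]1[N:8](C)[N:6](C)[CH2:4][C@@H:3]1C1CC1`

Each of the two reactions drawn here, read from left to right, is a 1,3-dipolar cycloaddition of an azimine to an alkene.

One change between the two drawings: the group on C3 of the alkene, an acetoxy group in the acetoxy member and a cyclopropyl ring in the cyclopropyl member. In the acetoxy member it is tied to C3 through the ester oxygen; in the cyclopropyl member, through a carbon of the three-membered ring. C3 gains a bond in the reaction, so the changed group sits right on a reacting atom. C4, the other alkene carbon, is a bare methylene end. The azimine is the same molecule in both: a chain of three nitrogens. N6 carries a methyl, the central N8 carries a methyl and the formal positive charge, and N9 carries an acetyl group and the formal negative charge. Two bonds form, for both members: N6-C4 and N9-C3. Nothing breaks outright as drawn. N6-N8 drops to a single bond, and so does C4-C3. Each product is a neutral, saturated five-membered ring running N9, C3, C4, N6, N8 and back to N9. It keeps both methyls and the acetyl group on its three adjacent nitrogens, and the acetoxy or cyclopropyl group stays on C3, now a stereocentre.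

No lower barrier is named where the two lie within 1.0 kcal/mol; the geometries come from B3LYP-D3(BJ)/def2-SVP for both kinds of energy, the harmonic frequencies from the same level; either member's barrier starts from the separated molecules; the level B3LYP-D3(BJ)/def2-SVP and the gas phase hold for every barrier here; for the free energies every molecule counts as an ideal gas at 1 atm and 298.15 K; from two separated molecules a barrier in free energy also counts the free motion that is lost when the two move as one at the saddle point, which the electronic energy leaves out.

In electronic energy the calculation gives 6.1 kcal/mol for the acetoxy member and 5.2 kcal/mol for the cyclopropyl member: 0.9 kcal/mol apart, and so too close to call.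

In free energy one finds a barrier of 22.1 kcal/mol for the acetoxy member and of 20.9 kcal/mol for the cyclopropyl member: the cyclopropyl member has the lower one, by 1.2 kcal/mol.

From electronic energy to free energy the acetoxy member's barrier moves by +16.0 kcal/mol and the cyclopropyl member's by +15.7 kcal/mol; the cyclopropyl member's barrier less the acetoxy member's makes a gap of -0.9 kcal/mol before the change and of -1.2 kcal/mol after, a move of 0.3 kcal/mol.

For the 189 pairs counted in this class, which 162 reactions make up, by size, the median move is 15.6 kcal/mol for a barrier and 0.5 kcal/mol for a gap, and eight gaps of ten move by 1.0 kcal/mol or less; where the gap is called in electronic energy, in 117 pairs, the order holds in free energy in 98, turns in none and is too close to call in 19; this pair is among those counted.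

Where a further pair of the class comes in, carry the gap over from electronic energy to free energy unchanged and allow 1.0 kcal/mol, which covers eight cases of ten; a barrier by itself moves by 15.6 kcal/mol in the median, at least twice as far as a gap (0.5 kcal/mol); what is counted is how the change of the kind of energy carries through a pair, not the error of the harmonic treatment.

For this pair the gap's move is 0.3 kcal/mol: within the 1.0 kcal/mol of eight in ten; and an order that cannot be called in electronic energy is called in free energy: the lower barrier is the cyclopropyl member's.

How often such an estimate holds was counted on some computed cases of the class; for further cases it may hold less often.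

On the same geometries the more reliable ωB97M-V/def2-TZVP gives electronic barriers of 13.3 kcal/mol for the acetoxy member and 12.4 kcal/mol for the cyclopropyl member.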